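`CC(=O)[C:6]#[N+:3][O-:1].C1CC1[CH:2]=[CH2:7]`

Notes to self on the bonds, by label. Two bonds form: C6-C7 and O1-C2. Nothing is marked as breaking. The partners are `CC(=O)[C:6]#[N+:3][O-:1]` and `C1CC1[CH:2]=[CH2:7]`, and the whole step is `CC(=O)[C:6]#[N+:3][O-:1].C1CC1[CH:2]=[CH2:7]>>CC(=O)[C:6]1=[N:3][O:1][C@@H:2](C2CC2)[CH2:7]1`.

Reading the drawing: in the three-atom unit, C6 carries the acetyl group, N3 has the formal positive charge and O1 the formal negative one. In the alkene, C2 carries the cyclopropyl ring and C7 is the methylene end. C6 joins C7, and O1 joins C2. C6-N3 drops to a double bond, and C7-C2 drops to a single bond. The product `CC(=O)C1=NO[C@@H](C2CC2)C1` has two rings as drawn: a new ring of five atoms, and the cyclopropyl ring, which stays untouched as a substituent. Both formal charges are gone in the product.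

At the saddle point the reacting atoms form a ring of five atoms: O1, N3, C6, C7, C2.

The saddle point and the minima on both sides were optimised at B3LYP-D3(BJ)/def2-SVP in the gas phase. Every other level below is a single point on those structures.

Questions to keep open. How high is the barrier at the level of the geometries? What does each of the other levels give for it, and which way does each shift go? What is the reaction energy at each?

Convention for these notes: energies are given in electronic energy at B3LYP-D3(BJ)/def2-SVP in the gas phase, unless something else is named, and a barrier is counted from the separated molecules.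

Starting with the level of the geometries, the calculation finds a barrier in electronic energy above the separated molecules at B3LYP-D3(BJ)/def2-SVP in the gas phase that comes to 3.7 kcal/mol. The step ends at a reaction energy in electronic energy between the separate, relaxed molecules of the two sides at B3LYP-D3(BJ)/def2-SVP in the gas phase that comes to -49.1 kcal/mol.

Next, same functional name, other basis set. The single points yield a barrier in electronic energy above the separated molecules at B3LYP-D3(BJ)/6-31G(d)//B3LYP-D3(BJ)/def2-SVP in the gas phase that comes to 2.0 kcal/mol. As for the shift, set against B3LYP-D3(BJ)/def2-SVP, B3LYP-D3(BJ)/6-31G(d)//B3LYP-D3(BJ)/def2-SVP lowers the barrier, counted from the separated molecules, by 1.7 kcal/mol, both in electronic energy in the gas phase. Here the computed result for the whole step is a reaction energy in electronic energy between the separate, relaxed molecules of the two sides at B3LYP-D3(BJ)/6-31G(d)//B3LYP-D3(BJ)/def2-SVP in the gas phase that comes to -52.9 kcal/mol.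

Now the two levels with the second functional name. With the one, I get a barrier in electronic energy above the separated molecules at M06-2X/6-31G(d)//B3LYP-D3(BJ)/def2-SVP in the gas phase that comes to 7.0 kcal/mol. Set against B3LYP-D3(BJ)/def2-SVP, M06-2X/6-31G(d)//B3LYP-D3(BJ)/def2-SVP raises the barrier, counted from the separated molecules, by 3.3 kcal/mol, both in electronic energy in the gas phase. Alongside stands a reaction energy in electronic energy between the separate, relaxed molecules of the two sides at M06-2X/6-31G(d)//B3LYP-D3(BJ)/def2-SVP in the gas phase that comes to -60.3 kcal/mol.

With the other, there is a barrier in electronic energy above the separated molecules at M06-2X/def2-TZVP//B3LYP-D3(BJ)/def2-SVP in the gas phase that comes to 10.2 kcal/mol. Set against B3LYP-D3(BJ)/def2-SVP, M06-2X/def2-TZVP//B3LYP-D3(BJ)/def2-SVP raises the barrier, counted from the separated molecules, by 6.5 kcal/mol, both in electronic energy in the gas phase. The step comes with a reaction energy in electronic energy between the separate, relaxed molecules of the two sides at M06-2X/def2-TZVP//B3LYP-D3(BJ)/def2-SVP in the gas phase that comes to -52.8 kcal/mol.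

The remaining level has a barrier in electronic energy above the separated molecules at ωB97X-D/6-311+G(d,p)//B3LYP-D3(BJ)/def2-SVP in the gas phase that comes to 8.5 kcal/mol. It also has a reaction energy in electronic energy between the separate, relaxed molecules of the two sides at ωB97X-D/6-311+G(d,p)//B3LYP-D3(BJ)/def2-SVP in the gas phase that comes to -53.1 kcal/mol. For its shift, set against B3LYP-D3(BJ)/def2-SVP, ωB97X-D/6-311+G(d,p)//B3LYP-D3(BJ)/def2-SVP raises the barrier, counted from the separated molecules, by 4.8 kcal/mol, both in electronic energy in the gas phase.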